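The question is how high the barrier lies for the loss of dinitrogen from `CC(C)C(=O)[C@H]1C[C@H:6]2[CH:5]=[N:1][C@@H:3]1[N:7]=[N:4]2`, and what each level of theory applied to this one saddle point gives for it.

Two bonds have to break, C6-N4 and N7-C3, and no new bond between separate atoms has to form. C6 and C3 are the bridgeheads of a bicycle, linked by three bridges of two atoms each: N4 and N7, C5 and N1, and a methylene carbon with the carbon that bears the acyl group. In the same step N4-N7 becomes the triple bond of dinitrogen, C6-C5 rises to a double bond, C3-N1 rises to a double bond and N1-C5 drops to a single bond. The six-membered ring survives in `CC(C)C(=O)[C@@H]1C=NC=CC1`, and `N#N` departs.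

Three things are open. How high does the saddle point lie above the reactant? What is the energy of the whole reaction? What does each level give for these two quantities?

The saddle point and the minima on both sides were optimised at B3LYP-D3(BJ)/def2-SVP, and every other level here is a single point on those geometries. From now on, what follows is electronic energy at B3LYP-D3(BJ)/def2-SVP in the gas phase wherever nothing else is named, with each barrier counted from the reactant at its lowest located minimum. For the loss of dinitrogen, the calculation finds a barrier of 8.0 kcal/mol in electronic energy above the reactant at its lowest located minimum at B3LYP-D3(BJ)/def2-SVP in the gas phase. The change from `CC(C)C(=O)[C@H]1C[C@H]2C=N[C@@H]1N=N2` to the two products carries a reaction energy in electronic energy between the separate, relaxed molecules of the two sides at B3LYP-D3(BJ)/def2-SVP in the gas phase that comes to -28.8 kcal/mol.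

Now to the first of the two single points. The saddle point now stands at a barrier of 11.0 kcal/mol in electronic energy above the reactant at its lowest located minimum at M06-2X/6-31G(d)//B3LYP-D3(BJ)/def2-SVP in the gas phase. Set against B3LYP-D3(BJ)/def2-SVP, M06-2X/6-31G(d)//B3LYP-D3(BJ)/def2-SVP raises the barrier, counted from the reactant at its lowest located minimum, by 3.0 kcal/mol, both in electronic energy in the gas phase. For the overall reaction, this single point yields a reaction energy in electronic energy between the separate, relaxed molecules of the two sides at M06-2X/6-31G(d)//B3LYP-D3(BJ)/def2-SVP in the gas phase that comes to -27.5 kcal/mol.

One single point remains, with another basis set. The overall reaction now carries a reaction energy in electronic energy between the separate, relaxed molecules of the two sides at M06-2X/def2-TZVP//B3LYP-D3(BJ)/def2-SVP in the gas phase that comes to -33.8 kcal/mol. For the saddle point, the computed value is a barrier of 10.2 kcal/mol in electronic energy above the reactant at its lowest located minimum at M06-2X/def2-TZVP//B3LYP-D3(BJ)/def2-SVP in the gas phase. Set against B3LYP-D3(BJ)/def2-SVP, M06-2X/def2-TZVP//B3LYP-D3(BJ)/def2-SVP raises the barrier, counted from the reactant at its lowest located minimum, by 2.2 kcal/mol, both in electronic energy in the gas phase.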